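The forecaster had the structures, the bonds that change and the question in hand, and none of the calculation's numbers. What can anyone read from the drawing? The reaction is `c12c(S(=O)(NCC[N:9](CCCC)CCC[CH2:3][Br:7])=O)cccc1cncc2>>C(NS(c1cccc2cnccc21)(=O)=O)C[N+:9]1(CCC[CH2:3]1)CCCC.[Br-:7]`. The drawing shows a displacement of bromide by an amine of the same chain, which closes a ring. N9 carries a butyl chain, a two-carbon arm to the sulfonamide nitrogen, and a chain of four carbons with Br7 on its terminal carbon C3. N9-C3 forms and C3-Br7 breaks. The product has a five-membered ring around a positive nitrogen, and bromide appears as an anion.

What would such a change cost? The forecaster reasoned that a neutral molecule giving a separated cation and anion in the gas phase would pay mainly for that charge separation. Several features should ease the step. The forecaster judged the trialkyl amine a fairly electron-rich nucleophile and C3 an unhindered primary carbon. Bromide was thought to be a good leaving group. The four-carbon tether should bring N9 close to C3 at small cost. The forecaster concluded that these features would offset part of the charge cost. For the geometry, the forecaster reasoned that the need for ionic stabilisation should stretch C3-Br7 well beyond its normal length. The forming bond N9-C3 should be fairly short at the transition state.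

Each of these claims needs a number, and each number needs a source. The neural network potential OrbMol v2 gave the coordinates and energies. Barriers start from the minimum at the start of the path, as gas-phase electronic energy.

How high is the climb? The computation finds a barrier of 23.7 kcal/mol. The blind forecast of 20.0 kcal/mol for the barrier lies 3.7 kcal/mol under the calculated value. The path was traced from one initial conformer.

What separates the two sides of the step? Here the calculation returns a -3.2 kcal/mol reaction energy between the minima at either end, with the products still together as an ion pair.

That leaves the two changing bonds, and a sceptic wants to know what the words for them mean. GFN2-xTB yielded the Wiberg bond orders. The saddle point shows an N9-C3 bond order of 0.33 at the saddle beside a C3-Br7 bond order of 0.55.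

Now the distances, one bond at a time. The optimised structures have an N9-C3 length of 2.03 Å at the saddle and N9-C3 measuring 1.54 Å at the path's end. The blind forecast of 2.05 Å for N9-C3 at the transition state is 0.02 Å longer than the calculated value.

Next comes the bond to bromine. The reactant has a C3-Br7 length of 1.95 Å in the path's first minimum, and the saddle point shows C3-Br7 of length 2.50 Å at the transition state. The forecast of 2.60 Å for C3-Br7 is 0.10 Å longer than the calculated value. The potential approximates ωB97M-V with def2-TZVPD.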